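The question: for `CC(=O)OCC[c:4]1[n:2][n:7][n:1](C)[n:8]1>>CC(=O)OCC[C:4]#[N+:8][N-:1]C.[N:2]#[N:7]`, which bonds have to break, what stands at the reacting atoms, and what do two kinds of calculation give for the barrier of this step and for a next step of its class?

The step drawn here, read from left to right, is a loss of dinitrogen from a 2-substituted tetrazole to a nitrile imine.

The bonds that have to break are C4-N2 and N1-N7, and no two atoms that stand apart in the reactant become bonded. The reactant `CC(=O)OCC[c:4]1[n:2][n:7][n:1](C)[n:8]1` holds a five-membered ring of one carbon and four nitrogens, closed in the sequence C4, N2, N7, N1, N8. C4 carries a two-carbon chain that ends at the oxygen of an acetate ester; N1, flanked by N7 and N8, carries a methyl group. N2 and N7 are neighbours in the ring, and cutting C4-N2 and N1-N7 frees that pair as dinitrogen, `[N:2]#[N:7]`, drawn with a triple bond between N7 and N2. The open chain `CC(=O)OCC[C:4]#[N+:8][N-:1]C` is the other product: C4 now bears the chain and a triple bond to N8, N8 carries a formal positive charge, and N1, bonded to N8 and its methyl group, carries a formal negative charge.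

The geometries come from B3LYP-D3(BJ)/def2-SVP; the barriers, electronic energies in the gas phase, count from the reactant at its lowest located minimum. This step's barrier reads 45.6 kcal/mol at B3LYP-D3(BJ)/def2-SVP and 42.5 kcal/mol at B3LYP-D3(BJ)/def2-TZVP, a move by -3.1 kcal/mol. The moves of 274 steps computed alike in its class have the median -3.5 kcal/mol; eight of ten moves range from -3.8 kcal/mol to -3.2 kcal/mol: this step lies over the upper end of that span. What carries over to a next step computed alike is the barrier at B3LYP-D3(BJ)/def2-SVP plus the class's median, with an allowance of 0.3 kcal/mol, as an estimate of the barrier at B3LYP-D3(BJ)/def2-TZVP: in the class itself that held for eight of ten or more of the steps. The bare distance between this step's two barriers is 3.1 kcal/mol; the sum with the median, 42.1 kcal/mol, is 0.4 kcal/mol off, outside the allowance. The 274 steps counted include this step.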